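`C/[CH:9]=[C:1](/O)N[O:5][CH:2]=O`

Look at the ring of four atoms in which everything happens: C9, C1, O5 and C2. You find them in the reactant `C/[CH:9]=[C:1](/O)N[O:5][CH:2]=O`. C9 is the alkene carbon that carries the methyl group. C1 is its double-bond partner, and it bears the hydroxyl group and the nitrogen. The nitrogen is bonded to O5, and O5 holds the formyl carbon C2. Now compare the product, `C[C@H:9]([CH:2]=O)[C@@:1]1(O)N[O:5]1`. The formyl group sits on C9, and O5 has joined C1, so C1, the nitrogen and O5 make up a three-membered ring.

What has to happen to the bonds? C2-C9 forms. C1-O5 forms. C2-O5 breaks. C1-C9 drops to a single bond. In words, the formyl carbon moves from oxygen to carbon, and the oxygen it leaves closes onto the neighbouring carbon.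

That leaves you with three questions. Where along the path does the transition state lie? How high is it? And does the ring closure at C1-O5 go along with the move of the formyl group, or does it come at another moment?

Two conventions, and then we walk. On the first, bond orders are Wiberg bond orders in the IAO basis. On the second, what follows is electronic energy at B3LYP-D3(BJ)/def2-SVP in the gas phase wherever nothing else is named, with each barrier counted from the minimum at the reactant end of the path.

Start where the formyl carbon is held between its old partner and its new one. Keep an eye on all three distances at C2 and O5: at 49% of the stretch of the path in which the bonds change the electronic energy at B3LYP-D3(BJ)/def2-SVP in the gas phase is 56.6 kcal/mol above the minimum at the reactant end of the path, with C2-C9 at 1.88 Å (bond order 0.50), C1-O5 at 2.04 Å (0.12), C2-O5 at 1.64 Å (0.66).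

Where is the top of the path from here? In the calculation, the transition state lies at 56% of the stretch of the path in which the bonds change. How high is that top? The path itself has a barrier in electronic energy above the minimum at the reactant end of the path at B3LYP-D3(BJ)/def2-SVP in the gas phase that comes to 58.1 kcal/mol. A second energy on the same geometry yields a barrier in electronic energy above the minimum at the reactant end of the path at ωB97M-V/def2-TZVP//B3LYP-D3(BJ)/def2-SVP in the gas phase that comes to 56.8 kcal/mol.

Now go past the top and look at the oxygen. What is O5 doing with C1, and what is left of its link to C2? Here is the molecule on the product side: at 75% of the stretch of the path in which the bonds change the electronic energy at B3LYP-D3(BJ)/def2-SVP in the gas phase is 47.8 kcal/mol above the minimum at the reactant end of the path, with C2-C9 at 1.59 Å (bond order 0.87), C1-O5 at 1.77 Å (0.53), C2-O5 at 1.97 Å (0.25).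

You can read each of the three bonds at these two stations for yourself. What remains is the question of sequence for the ring closure. Take the new carbon-carbon bond and the new carbon-oxygen bond as a pair, and the computed bond orders settle it: along the path C2-C9 changes before C1-O5.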